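A: Take the step as drawn: `C[S@:2](=O)[O:8][CH2:4][C:5](c1ccccc1F)=[CH2:1]>>C[S@@:2](=O)([CH2:1][C:5](c1ccccc1F)=[CH2:4])=[O:8]`. S2 carries a methyl group and a doubly bonded oxygen, and its third bond runs to O8. O8 sits on the methylene carbon C4. C5 bears an ortho-fluorophenyl group, and its double bond runs to the terminal methylene C1.

B: Which bonds have to change?

A: C1-S2 forms and C4-O8 breaks. C5-C4 rises to a double bond, C1-C5 drops to a single bond, and O8-S2 rises to a double bond.

A: The step drawn here, read from left to right, is a [2,3] rearrangement of an allyl sulfinate to an allyl sulfone.

B: Where do the geometries come from?

A: The saddle point and the minima on both sides were optimised at B3LYP-D3(BJ)/def2-SVP. At the saddle point the reacting atoms form a ring of five atoms. Every other level is a single point on those geometries.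

B: How high is the barrier, and how far does the number differ from level to level?

A: Energies are given in electronic energy at B3LYP-D3(BJ)/def2-SVP in the gas phase, unless something else is named, and a barrier is counted from the reactant at its lowest located minimum. The optimised structures give a 35.4 kcal/mol barrier in electronic energy above the reactant at its lowest located minimum at B3LYP-D3(BJ)/def2-SVP in the gas phase. The first single point carries a 37.0 kcal/mol barrier in electronic energy above the reactant at its lowest located minimum at B3LYP/def2-SVP//B3LYP-D3(BJ)/def2-SVP in the gas phase. With the basis set changed, the step has a 28.2 kcal/mol barrier in electronic energy above the reactant at its lowest located minimum at B3LYP-D3(BJ)/def2-TZVP//B3LYP-D3(BJ)/def2-SVP in the gas phase.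

B: And the remaining levels?

A: One of them carries a 36.8 kcal/mol barrier in electronic energy above the reactant at its lowest located minimum at M06-2X/def2-TZVP//B3LYP-D3(BJ)/def2-SVP in the gas phase. Then comes a 35.1 kcal/mol barrier in electronic energy above the reactant at its lowest located minimum at ωB97M-V/def2-TZVP//B3LYP-D3(BJ)/def2-SVP in the gas phase. The list closes with a 41.0 kcal/mol barrier in electronic energy above the reactant at its lowest located minimum at ωB97X-D/def2-SVP//B3LYP-D3(BJ)/def2-SVP in the gas phase.

B: Now the reaction energies, in the same order.

A: The optimised structures give a reaction energy in electronic energy between the reactant and the product, each at its lowest located minimum at B3LYP-D3(BJ)/def2-SVP in the gas phase that comes to 3.1 kcal/mol. The first single point carries a reaction energy in electronic energy between the reactant and the product, each at its lowest located minimum at B3LYP/def2-SVP//B3LYP-D3(BJ)/def2-SVP in the gas phase that comes to 5.0 kcal/mol. With the basis set changed, the step has a reaction energy in electronic energy between the reactant and the product, each at its lowest located minimum at B3LYP-D3(BJ)/def2-TZVP//B3LYP-D3(BJ)/def2-SVP in the gas phase that comes to -11.3 kcal/mol. Then comes a reaction energy in electronic energy between the reactant and the product, each at its lowest located minimum at M06-2X/def2-TZVP//B3LYP-D3(BJ)/def2-SVP in the gas phase that comes to -9.5 kcal/mol. After it stands a reaction energy in electronic energy between the reactant and the product, each at its lowest located minimum at ωB97M-V/def2-TZVP//B3LYP-D3(BJ)/def2-SVP in the gas phase that comes to -11.7 kcal/mol. The list closes with a reaction energy in electronic energy between the reactant and the product, each at its lowest located minimum at ωB97X-D/def2-SVP//B3LYP-D3(BJ)/def2-SVP in the gas phase that comes to 0.3 kcal/mol.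

B: What is each shift in the barrier against the level of the geometry?

A: Going from B3LYP-D3(BJ)/def2-SVP to B3LYP/def2-SVP//B3LYP-D3(BJ)/def2-SVP, in electronic energy in the gas phase, raises the barrier, counted from the reactant at its lowest located minimum, by 1.6 kcal/mol. With the basis set changed, going from B3LYP-D3(BJ)/def2-SVP to B3LYP-D3(BJ)/def2-TZVP//B3LYP-D3(BJ)/def2-SVP, in electronic energy in the gas phase, lowers the barrier, counted from the reactant at its lowest located minimum, by 7.2 kcal/mol.

B: And the remaining three?

A: Going from B3LYP-D3(BJ)/def2-SVP to M06-2X/def2-TZVP//B3LYP-D3(BJ)/def2-SVP, in electronic energy in the gas phase, raises the barrier, counted from the reactant at its lowest located minimum, by 1.4 kcal/mol. Then, going from B3LYP-D3(BJ)/def2-SVP to ωB97M-V/def2-TZVP//B3LYP-D3(BJ)/def2-SVP, in electronic energy in the gas phase, moves the barrier, counted from the reactant at its lowest located minimum, by 0.3 kcal/mol, which counts as about the same. Lastly, going from B3LYP-D3(BJ)/def2-SVP to ωB97X-D/def2-SVP//B3LYP-D3(BJ)/def2-SVP, in electronic energy in the gas phase, raises the barrier, counted from the reactant at its lowest located minimum, by 5.6 kcal/mol.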